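How do I read this step from its two structures, and what margin do I keep on the reaction energy of a further step of the same class?

Start with the drawing, and look at the groups that sit at the atoms that react: `CO/[C:1](=[N:9]\C)[N-:8][N+:2]#[C:5]C(C)(C)C>>CO[c:1]1[n:9](C)[c:5](C(C)(C)C)[n:2][n:8]1`.

The step drawn here, read from left to right, is a ring closure of an N-imidoyl nitrile imine to a 4H-1,2,4-triazole.

The reactant is a single open-chain molecule with two formal charges on neighbouring nitrogens: minus on N8 and plus on N2. N2 is joined to C5 by a triple bond, and C5 carries a tert-butyl group. C1 carries a methoxy group and is joined to N9 by a double bond, and N9 carries a methyl group.

The product is again a single molecule, a five-membered ring with no formal charge on any atom.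

The one new bond is C5-N9: it joins the carbon with the tert-butyl group to the nitrogen with the methyl group, and it closes the ring. No bond is gone. The drawn order of other bonds differs between the two sides, and to see this, write the ring with alternating single and double bonds. C5-N2 is a triple bond in the reactant and a double bond in the product. C1-N9 drops to a single bond. N8-C1 rises to a double bond.

Everything here is at B3LYP-D3(BJ)/def2-SVP in the gas phase, the geometries and harmonic frequencies too; each reaction energy is the difference between the reactant and the product, each at its lowest located minimum: what the product side has, less what the reactant side has; in this class one molecule becomes another.

The correction of this step is +2.5 kcal/mol: its reaction energy is -50.4 kcal/mol in electronic energy and -47.9 kcal/mol with zero-point energy.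

With the count of molecules unchanged no vibration is won from free motion or lost to it; each vibration holds zero-point energy even at absolute zero, and the correction comes from how stiff the vibrations are on either side.

Over 17,607 computed steps of every class in which one molecule becomes another (up to 26 non-hydrogen atoms), the corrections centre on a median of 0.0 kcal/mol, with four in five between -0.9 kcal/mol and +1.9 kcal/mol; for any such step of a class not counted here the rule by the count of molecules lets the electronic reaction energy stand as the estimate; margin 1.9 kcal/mol.

+2.4 kcal/mol is the median correction of 65 counted steps of this one class; four in five of them lie from +2.1 kcal/mol to +2.7 kcal/mol; this step's own correction lies inside that range.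

The reaction energy with zero-point energy of a further step of this class is estimated as its electronic reaction energy plus 2.4 kcal/mol, the margin being 0.3 kcal/mol, and at least four in five of the counted corrections lie that near the median; such a margin covers the correction alone and says nothing of how accurate either reaction energy is.

This step by the count of molecules: -50.4 kcal/mol unchanged, against -47.9 kcal/mol from the calculation, a gap of 2.5 kcal/mol, outside the count's margin of 1.9 kcal/mol.

With the class's median instead, -50.4 kcal/mol plus 2.4 kcal/mol makes -48.0 kcal/mol, 0.1 kcal/mol away from the computed -47.9 kcal/mol, inside the class's margin of 0.3 kcal/mol; here the class's rule comes nearer.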